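`c1ccc([N+:1](=[CH2:8])[O-:3])cc1.CC[C:9]#[CH:2]>>CC[C:9]1=[CH:2][O:3][N:1](c2ccccc2)[CH2:8]1`

`COC(=O)C[N+:1](=[CH2:8])[O-:3].CC[C:9]#[CH:2]>>CC[C:9]1=[CH:2][O:3][N:1](CC(=O)OC)[CH2:8]1`

The two reactions shown share their class: either one, taken from left to right as drawn, is a 1,3-dipolar cycloaddition of a nitrone to an alkyne.

The single change between the two structures lies on N1: the phenyl member carries a phenyl group there, the (methoxycarbonyl)methyl member a (methoxycarbonyl)methyl group. The left-hand side of each reaction holds two separate molecules. One is a nitrone, in which N1 bears a formal positive charge, has a double bond to the methylene carbon C8 and a single bond to O3, and O3 bears a formal negative charge. The other is an alkyne, whose triple bond joins the terminal carbon C2 to C9, the carbon that carries the ethyl group. The right-hand side of each reaction holds one neutral molecule with a five-membered ring of C9, C2, O3, N1 and C8. In both members C8-C9 and O3-C2 are new bonds. C8-N1 drops to a single bond, and C9-C2 is a double bond on the right-hand side. No link between two atoms of the left-hand side is gone. The changed group stands on N1 on both sides, directly on an atom whose bonds change. In the phenyl member a ring carbon is bonded to N1; in the (methoxycarbonyl)methyl member a methylene carbon is bonded to N1, and the ester group is attached to that methylene carbon, next to an atom whose bonds change.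

Only the level changes; the reaction energies stay electronic and in the gas phase; at neither level is a structure relaxed again: reactants and products stand as optimised at B3LYP-D3(BJ)/def2-SVP; lower means further towards the negative; at 1.0 kcal/mol or less apart, two reaction energies are too close to call; either member's reaction energy is a difference between the separate, relaxed molecules of the two sides: right-hand side less left-hand side.

The phenyl member's reaction energy at B3LYP/def2-SVP amounts to -48.0 kcal/mol, the (methoxycarbonyl)methyl member's to -44.2 kcal/mol; the phenyl member's reaction energy is the lower of the two, by 3.8 kcal/mol.

At B3LYP-D3(BJ)/def2-SVP the phenyl member shows a reaction energy of -53.5 kcal/mol, the (methoxycarbonyl)methyl member one of -52.6 kcal/mol; the two differ by 0.9 kcal/mol: too close to call.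

The difference, the (methoxycarbonyl)methyl member's reaction energy less the phenyl member's, is itself a reaction energy: that of a formal exchange, the (methoxycarbonyl)methyl member's reaction run forwards and the phenyl member's run backwards.

Putting B3LYP-D3(BJ)/def2-SVP in place of B3LYP/def2-SVP shifts the phenyl member's reaction energy by -5.5 kcal/mol and the (methoxycarbonyl)methyl member's by -8.4 kcal/mol; with its sign, the difference is +3.8 kcal/mol before and +0.9 kcal/mol after the change, 2.9 kcal/mol apart.

Within the class (482 counted pairs from 461 reactions), the median sizes are 6.6 kcal/mol for the shift of a reaction energy and 0.6 kcal/mol for the change of a difference; in eight pairs out of ten the change stays at 1.2 kcal/mol or less; 345 pairs can be ranked at B3LYP/def2-SVP, and at B3LYP-D3(BJ)/def2-SVP the ranking is unchanged in 291, reversed in 1 and lost, as too close, in 53; this pair was itself counted for the class.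

For one more pair from the class, carry the difference at B3LYP/def2-SVP over unchanged; eight times out of ten the difference at B3LYP-D3(BJ)/def2-SVP lies within 1.2 kcal/mol of that; in 291 of the 345 ranked pairs the lower member stays the same; single reaction energies are shifted at least twice as much, 6.6 kcal/mol against 0.6 kcal/mol in the median; whether either level is right in itself, these counts do not say.

The rule, applied to this pair, misses by 2.9 kcal/mol, outside the 1.2 kcal/mol allowed; the phenyl member lies lower at B3LYP/def2-SVP, while at B3LYP-D3(BJ)/def2-SVP no lower member can be named.

How often such an estimate holds was counted on some computed cases of the class; for further cases it may hold less often.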